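The bonds that have to be made and broken are named by the atom labels of the drawn reaction, `C[Se:1]c1ccc(C#N)cc1.FC(F)(F)[C:5](=[O:4])[O:7][OH:6]>>C[Se@@:1](c1ccc(C#N)cc1)=[O:6].FC(F)(F)[C:5]([OH:4])=[O:7]`. The step drawn here, read from left to right, is an oxidation of a selenide to the selenoxide by a peracid. On the left stands the selenide `C[Se:1]c1ccc(C#N)cc1`, a methyl aryl selenide with a cyano group on the ring para to selenium, Se1. Beside it stands the peracid `[O:4]=[C:5]([O:7][OH:6])C(F)(F)F`, trifluoroperacetic acid, whose carbonyl carbon C5 bears a trifluoromethyl group and whose peroxy group ends in O6, the atom that carries H6. On the right stand the selenoxide `C[Se@:1](=[O:6])c1ccc(C#N)cc1` and trifluoroacetic acid `[O:7]=[C:5]([OH:4])C(F)(F)F`. Two bonds are new on the product side, Se1-O6 and H6-O4, and two are gone, O6-H6 and O6-O7. Se1 carries no oxygen in the selenide. The new Se1-O6 bond is drawn double, and the selenoxide is drawn with a defined configuration at Se1. O6 is the one heavy atom that changes molecule: it leaves the peroxy group, where O6-O7 breaks, and it also parts from H6. H6 stays with the acid fragment, on the oxygen O4, which is the carbonyl oxygen of the peracid and the hydroxyl oxygen of the acid. At the carbon, C5-O4 drops to a single bond and O7-C5 rises to a double bond. O7, a peroxy oxygen on the left, is the carbonyl oxygen on the right.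

In this class two molecules become two others; both reaction energies are taken between the separate, relaxed molecules of the two sides, the reactant side's energy being taken off the product side's; the level is B3LYP-D3(BJ)/def2-SVP in the gas phase, for geometries and harmonic frequencies too. For this step the calculation gives a reaction energy of -26.4 kcal/mol in electronic energy and of -26.7 kcal/mol with zero-point energy: its correction is -0.3 kcal/mol. The correction is a change in zero-point energy, the energy that every vibration keeps even at absolute zero: the product side's zero-point energy less the reactant side's. Over all 2,488 computed steps in which two molecules become two others, whatever their class, none larger than 24 non-hydrogen atoms, the correction has a median of +1.2 kcal/mol, and four in five lie between -0.2 kcal/mol and +1.8 kcal/mol; a step of an unknown class can go by the rule by the count of molecules: its electronic reaction energy alone, with a margin of 1.8 kcal/mol. A step run backwards has the opposite correction, though, so that estimate holds only for steps like those counted. Narrowed to this class (48 counted steps) the median correction is -0.3 kcal/mol and four in five fall between -0.5 kcal/mol and -0.1 kcal/mol; this step's own correction lies inside that range. The class's rule gives a further step's reaction energy with zero-point energy as its electronic reaction energy less 0.3 kcal/mol, and its margin is 0.2 kcal/mol, and at least four in five of the counted corrections lie that near the median; it is the correction's spread that the margin measures: how accurate the reaction energy is at this level is another matter; 0.2 kcal/mol on a median correction of 0.3 kcal/mol: more than half: what the class adds for a further step is the direction of the correction more than a number. This step by the count of molecules: -26.4 kcal/mol unchanged, against -26.7 kcal/mol from the calculation, a gap of 0.3 kcal/mol, inside the count's margin of 1.8 kcal/mol. The class's rule on this step: -26.4 kcal/mol less 0.3 kcal/mol gives -26.7 kcal/mol, which is the computed value to the tenth; of the two the class's rule lands nearer.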